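The ring in which the bonds change has six atoms, and `C[C:2]1=[CH:8][CH:7]=[CH:5]C1.N#C[C:4]#[CH:9]>>C[C@:2]12C[C@H:5]([CH:7]=[CH:8]1)[CH:9]=[C:4]2C#N` carries their labels: C2, C8, C7 and C5 come from the diene, C4 and C9 from the alkyne. The diene is a cyclopentadiene that bears one methyl group: its five-carbon ring runs C2, C8, C7, C5, and a methylene carbon links C5 back to C2. The methyl group sits on C2, one end of the diene, while C5, the other end, carries a hydrogen. The alkyne is cyanoacetylene, with a triple bond between C4 and C9, the cyano group on C4 and a hydrogen on C9. The new bond C2-C4 forms between the methyl-bearing diene end and the cyano-bearing alkyne carbon, and the new bond C5-C9 forms between the two ends that carry hydrogen. C2-C8 and C7-C5 each drop to a single bond, C8-C7 rises to a double bond, and C4-C9 goes from a triple to a double bond. The new ring of the product has six carbons; in it C2 carries four carbon neighbours, and C5 carries three and a hydrogen.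

This reaction's class has a card (the numbers of one class's reactions, counted together), which rests on 36 reactions of our own computing; each is, as drawn, a Diels-Alder reaction with an alkyne as the dienophile; all of them pair cyanoacetylene or dicyanoacetylene with a cyclopentadiene or a furan that bears one group, or with a 1,3-butadiene that bears one or two groups; each holds 10 to 11 non-hydrogen atoms in all. All energies here are electronic, at ωB97M-V/def2-TZVP//B3LYP-D3(BJ)/def2-SVP in the gas phase, and a barrier is measured from the separated molecules. Eight of ten barriers of the card lie between 15.7 kcal/mol and 22.2 kcal/mol; the median is 17.5 kcal/mol. For a member left out, the estimate by the others' median lies 2.0 kcal/mol from its calculated barrier on the mean; it comes within two kcal/mol for 64% of the members. Left out in its turn, this reaction is given 17.5 kcal/mol. 15.7 kcal/mol is the barrier from this reaction's own calculation. Held against the range that eight in ten of the card's barriers fill, this barrier lies at its lower edge, within 0.1 kcal/mol of that end. Estimate and calculation lie 1.8 kcal/mol apart, the estimate too high; on the mean the card errs by 2.0 kcal/mol, so this miss is about as large. For the two forming bonds the card keeps two counts: one of the shorter and one of the longer in each reaction; at the saddle point, the shorter forming bond (C5-C9 here) measures 1.97 Å to 2.21 Å in eight of ten of the card's reactions, 2.07 Å by the card's estimate and 1.96 Å in the calculation; the longer forming bond (C2-C4 here) measures 2.37 Å to 2.76 Å in eight of ten of the card's reactions, 2.50 Å by the card's estimate and 2.88 Å in the calculation.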